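I have one step to work through: `C[C:7](=O)[O:1][N-:9][C:8](=[O:4])[CH2:2]CC1CCCC1>>C[C:7](=O)[O-:1].C1CCC(C[CH2:2][N:9]=[C:8]=[O:4])C1`. I read the left side atom by atom. C7 carries a methyl group and a carbonyl oxygen, and it is bonded to O1. O1 sits on N9. N9 bears the negative charge. Its other neighbour is C8, a carbonyl carbon with O4 on it. C8 also holds C2, a methylene group. From C2 a further methylene group leads to a cyclopentane ring, a ring of five carbons.

Now the right side. C7 and O1 stay joined in `C[C:7](=O)[O-:1]`, and O1 now carries the negative charge. The rest is `[O:4]=[C:8]=[N:9][CH2:2]CC1CCCC1`. There C2 stands on N9, and C8 lies between N9 and O4. The two species on the right hold the atoms of the one on the left, so nothing is added. O4 stays on C8 on both sides. The methyl group stays on C7.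

So I count the changes. C2-N9 forms. C2-C8 breaks. N9-O1 breaks. C8-N9 rises to a double bond. The carbon chain on C2 has changed its partner: C8 on the left, N9 on the right. As drawn, from left to right, this step is a Lossen rearrangement of an O-acyl hydroxamate anion to an isocyanate and a carboxylate ion.

Now the path itself. Energies are given in electronic energy at B3LYP-D3(BJ)/ma-def2-SVP (with p functions on hydrogen) in a conductor-like polarizable continuum model of water and a barrier is counted from the minimum at the reactant end of the path, unless something else is named; the geometries were optimised in that medium too. Charges are IAO charges and bond orders are Wiberg bond orders in the IAO basis.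

I keep my eyes on C2-N9, C2-C8 and N9-O1. 27% into the stretch of the path in which the bonds change, the electronic energy at B3LYP-D3(BJ)/ma-def2-SVP (with p functions on hydrogen) in a conductor-like polarizable continuum model of water stands at 21.5 kcal/mol above the minimum at the reactant end of the path; C2-N9 is 2.19 Å long (bond order 0.12), C2-C8 is 1.61 Å long (0.80), N9-O1 is 1.99 Å long (0.51).

Where does the transition state lie? 43% of the stretch of the path in which the bonds change lies before the transition state. How high is it? The climb comes out as a barrier of 26.3 kcal/mol at B3LYP-D3(BJ)/ma-def2-SVP (with p functions on hydrogen) in a conductor-like polarizable continuum model of water, in electronic energy, above the minimum at the reactant end of the path. Beside it stands a barrier of 29.4 kcal/mol at ωB97M-V/def2-TZVP//B3LYP-D3(BJ)/ma-def2-SVP (with p functions on hydrogen) in a conductor-like polarizable continuum model of water, in electronic energy, above the minimum at the reactant end of the path. The path runs in one stage.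

How far have the three bonds come at that point? At the transition state the three forming and breaking bonds stand, on average, at 49% of their change in bond order; under 40% counts as early and over 60% as late, so it is central; the per cent of the stretch measures something else, the place on the way.

Do the bonds change together or one after the other? Along the path N9-O1 changes before C2-N9, and along the path C2-C8 lags behind N9-O1. And where does each of the three reach the midpoint of its change? N9-O1 has made half of its change by 30% of the stretch of the path in which the bonds change, C2-C8 has made half of its change by 48% of that stretch, and C2-N9 has made half of its change by 57% of that stretch.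

Now I read C2-N9, C2-C8 and N9-O1 again. 75% into the stretch of the path in which the bonds change, the electronic energy at B3LYP-D3(BJ)/ma-def2-SVP (with p functions on hydrogen) in a conductor-like polarizable continuum model of water stands at 5.1 kcal/mol above the minimum at the reactant end of the path; C2-N9 is 1.75 Å long (bond order 0.70), C2-C8 is 2.01 Å long (0.16), N9-O1 is 2.55 Å long (0.01). From the point at 75% of that stretch the energy has 39.6 kcal/mol yet to fall to the minimum at the product end of the path. The step closes on a -34.5 kcal/mol reaction energy at B3LYP-D3(BJ)/ma-def2-SVP (with p functions on hydrogen) in a conductor-like polarizable continuum model of water, in electronic energy, between the minima at the two ends of the path.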